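`[CH2:7]=[N+:5]=[N-:6].C[C:1]([N+](=O)[O-])=[CH2:3]>>C[C:1]1([N+](=O)[O-])[CH2:7][N:5]=[N:6][CH2:3]1`

`[CH2:7]=[N+:5]=[N-:6].CC(=O)N(C)[C:1](C)=[CH2:3]>>CC(=O)N(C)[C:1]1(C)[CH2:7][N:5]=[N:6][CH2:3]1`

Taken from left to right as drawn, the one reaction is a 1,3-dipolar cycloaddition of a diazo compound to an alkene and so is the other.

Same for the nitro member and the acetyl(methyl)amino member: the left-hand side holds two separate molecules, and one of them is the diazo compound `[CH2:7]=[N+:5]=[N-:6]`, a chain of C7, N5 and N6 with C7 as its methylene end. The other molecule is an alkene with a C1-C3 double bond. C3 is a methylene end, and C1 carries a methyl group and the group that varies. For the nitro member this alkene is `[CH2:3]=[C:1](C)[N+](=O)[O-]`; for the acetyl(methyl)amino member it is `[CH2:3]=[C:1](C)N(C)C(C)=O`. Each right-hand side is one molecule, `C[C:1]1([N+](=O)[O-])[CH2:7][N:5]=[N:6][CH2:3]1` for the nitro member and `CC(=O)N(C)[C:1]1(C)[CH2:7][N:5]=[N:6][CH2:3]1` for the acetyl(methyl)amino member, built on a five-membered ring of C1, C7, N5, N6 and C3. New on the right in both: the bonds C7-C1 and N6-C3. C7-N5 drops to a single bond, and C1-C3 drops to a single bond. Now the changed group: a nitro group in one member, an acetyl(methyl)amino group in the other, each joined to C1 through a nitrogen atom. On the left it stands on an alkene carbon, on the right on a ring carbon: in both cases directly on C1, one of the atoms whose bonds change.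

What is compared throughout is the reaction energy at B3LYP-D3(BJ)/def2-SVP in the gas phase; reactants and products keep the structures optimised at B3LYP-D3(BJ)/def2-SVP, where their harmonic frequencies are computed as well; a difference of 1.0 kcal/mol or less is too close to call; above that, the lower reaction energy is the more negative or less positive one; a reaction energy is, for both members, the difference between the separate, relaxed molecules of the two sides, left-hand side subtracted from right-hand side; each free energy is that of ideal gases at 1 atm and 298.15 K; a product that is one molecule has less free motion than the two reactants had, and only the free energy counts that loss of entropy.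

In electronic energy the nitro member shows a reaction energy of -33.1 kcal/mol, the acetyl(methyl)amino member one of -28.6 kcal/mol; the difference comes to 4.5 kcal/mol, and the lower value belongs to the nitro member.

For the reaction energy in free energy the calculation returns -15.2 kcal/mol for the nitro member and -9.6 kcal/mol for the acetyl(methyl)amino member, so that the nitro member lies 5.6 kcal/mol lower.

Subtracting the nitro member's reaction energy from the acetyl(methyl)amino member's gives the energy of a formal exchange: the acetyl(methyl)amino member's reaction forwards, the nitro member's backwards.

The step from electronic energy to free energy changes the reaction energy of the nitro member by +17.9 kcal/mol and that of the acetyl(methyl)amino member by +19.0 kcal/mol; the difference reads +4.5 kcal/mol in electronic energy and +5.6 kcal/mol in free energy and so changes by 1.1 kcal/mol.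

For 132 pairs from 150 reactions of the class, the median shift of a reaction energy is 17.9 kcal/mol in size, the median change of a difference 0.4 kcal/mol; eight in ten differences change by 0.8 kcal/mol or less; for the 92 pairs that can be ranked in electronic energy, the ranking in free energy is the same in 81, reversed in none and too close to call in 11; this pair was itself counted.

In the case of one more pair from this class, take the difference in free energy to be its value in electronic energy: within 0.8 kcal/mol of that value eight times out of ten; in 81 of the 92 ranked pairs the lower member stays the same; single reaction energies are shifted at least twice as much, 17.9 kcal/mol against 0.4 kcal/mol in the median; agreement between the two settings is counted; the accuracy of the harmonic treatment is a separate matter.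

In this pair the difference changes by 1.1 kcal/mol, outside the rule's 0.8 kcal/mol; the ranking is the same both times: the nitro member lies lower in electronic energy and in free energy.

How often such an estimate holds was counted on some computed cases of the class; for further cases it may hold less often.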